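Here is the step as drawn: `FC(F)[C:3]#[N+:8][S-:6].FC(F)(F)[C:5]#[CH:4]>>FC(F)[c:3]1[n:8][s:6][cH:4][c:5]1C(F)(F)F`. On the left stand two small molecules. The nitrile sulfide has a difluoromethyl group on C3, and C3 is triply bonded to N8, which bears a formal plus charge. N8 holds S6, which bears a formal minus charge and carries nothing else, so that end of the chain is a bare sulfur. In the alkyne, a trifluoromethyl group stands on C5, and C4, at the other end of the triple bond, carries one hydrogen. Each partner therefore has a fluorinated group on one carbon of its triple bond.

The two ends of the alkyne differ, so the partners can meet in two orientations, and the product on the right comes from one of them. There C3 is bonded to C5 and S6 to C4. That puts the two fluorinated groups on neighbouring ring carbons, with the hydrogen on the ring carbon bonded to sulfur. Going round the ring one passes C3, N8, S6, C4 and C5, then C3 again. The product is a five-membered ring with three carbons, one nitrogen and one sulfur, an isothiazole.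

Two bonds form in this step, C3-C5 and S6-C4. C3-N8 is drawn triple on the left and is a ring bond on the right, and C5-C4 is likewise. Nothing leaves: every atom of both partners is in the product, and the formal charges on N8 and S6 are gone as drawn. No bond to either fluorinated group changes. So the whole job of the step is to close a ring between the ends of a three-atom chain and the two carbons of the alkyne. How high is the pass on the way to that ring?

Energies are electronic, at B3LYP-D3(BJ)/def2-SVP; the barrier is counted from the complex of the two partners; each number in a solvent rests on single points at the gas-phase geometries and is set against the gas phase; 0.5 kcal/mol or less counts as about the same. The calculation gives this ring closure a barrier of 8.3 kcal/mol in the gas phase. In the conductor-like model acetonitrile raises the barrier by 0.7 kcal/mol and toluene raises it by 0.4 kcal/mol: the second counts as about the same as in the gas phase. In SMD acetonitrile raises the barrier by 1.5 kcal/mol and toluene raises it by 1.0 kcal/mol. Between the conductor-like model and SMD the barrier differs most for acetonitrile: by 0.8 kcal/mol, SMD's being the higher. The charges are IAO charges. The labelled atoms as drawn are C3, C4, C5, N8 and S6: at them C3-C5 and S6-C4 form, while C3-N8 and C5-C4 change from drawn triple bonds to ring bonds. The labelled atoms bear 0.17 e more charge, whatever its sign, at the transition state than at the reactant end of the path. In every 100 steps computed alike whose labelled atoms bear over 0.10 e more charge, signs aside, at the transition state, acetonitrile in the conductor-like model lowers the barrier in 64, raises it in 16 and leaves it about the same in 20: this step belongs to the 16 with the higher barrier; in SMD acetonitrile raises this step's barrier.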